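The first molecule, `CC[C:4](C)=[N+:2]=[N-:8]`, carries an ethyl and a methyl group on C4. That carbon is drawn with a double bond to N2, which bears a formal positive charge, and N2 is drawn with a double bond to the terminal N8, which bears a formal negative charge. The second molecule, `COC(=O)[CH:6]=[CH2:1]`, has a methyl ester group on C6, while C1 is an unsubstituted methylene end.

Which bonds have to change to reach `CC[C@:4]1(C)[N:2]=[N:8][C@@H:6](C(=O)OC)[CH2:1]1`? C4-C1 forms and N8-C6 forms. C4-N2 drops to a single bond, and C1-C6 drops to a single bond. The formal charges on the two nitrogen atoms are gone in the product as drawn, and the product holds a ring of five members in which the carbon with the ethyl and methyl groups and the carbon with the ester group each stand next to a nitrogen.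

What does the saddle point look like? The reacting atoms C4, N2, N8, C6 and C1 form a ring of five atoms there, and the ester carbonyl group is s-cis to the reacting C1-C6 double bond. The geometry of the saddle point, like those of the minima on both sides, was optimised at B3LYP-D3(BJ)/def2-SVP in the gas phase; every further level enters as an energy on those geometries.

How high is the barrier, and how does the number depend on the level that is named with it? A convention is needed before any energy: barriers are counted from the separated molecules; unless something else is named they are given in electronic energy, in the gas phase, at B3LYP-D3(BJ)/def2-SVP.

What does the geometry's own level give? The climb comes out as a barrier in electronic energy above the separated molecules at B3LYP-D3(BJ)/def2-SVP in the gas phase that comes to 0.4 kcal/mol.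

What do the three other levels give for the same climb? The calculation finds a barrier in electronic energy above the separated molecules at M06-2X/6-311+G(d,p)//B3LYP-D3(BJ)/def2-SVP in the gas phase that comes to 2.7 kcal/mol. With the second basis set comes a barrier in electronic energy above the separated molecules at M06-2X/def2-TZVP//B3LYP-D3(BJ)/def2-SVP in the gas phase that comes to 5.0 kcal/mol. The remaining level yields a barrier in electronic energy above the separated molecules at ωB97X-D/def2-TZVP//B3LYP-D3(BJ)/def2-SVP in the gas phase that comes to 5.6 kcal/mol.

Where does the product lie? At the geometry's own level the step has a -35.2 kcal/mol reaction energy in electronic energy between the separate, relaxed molecules of the two sides at B3LYP-D3(BJ)/def2-SVP in the gas phase. Next stands a -40.8 kcal/mol reaction energy in electronic energy between the separate, relaxed molecules of the two sides at M06-2X/6-311+G(d,p)//B3LYP-D3(BJ)/def2-SVP in the gas phase. After that comes a -37.5 kcal/mol reaction energy in electronic energy between the separate, relaxed molecules of the two sides at M06-2X/def2-TZVP//B3LYP-D3(BJ)/def2-SVP in the gas phase. The list closes with a -38.6 kcal/mol reaction energy in electronic energy between the separate, relaxed molecules of the two sides at ωB97X-D/def2-TZVP//B3LYP-D3(BJ)/def2-SVP in the gas phase.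

How does each barrier stand against that of the geometry's own level? In electronic energy in the gas phase, the change from B3LYP-D3(BJ)/def2-SVP to M06-2X/6-311+G(d,p)//B3LYP-D3(BJ)/def2-SVP raises the barrier, counted from the separated molecules, by 2.4 kcal/mol. In electronic energy in the gas phase, the change from B3LYP-D3(BJ)/def2-SVP to M06-2X/def2-TZVP//B3LYP-D3(BJ)/def2-SVP raises the barrier, counted from the separated molecules, by 4.6 kcal/mol. In electronic energy in the gas phase, the change from B3LYP-D3(BJ)/def2-SVP to ωB97X-D/def2-TZVP//B3LYP-D3(BJ)/def2-SVP raises the barrier, counted from the separated molecules, by 5.2 kcal/mol.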